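`[CH:9]#[N+:3][CH2-:7].COC(=O)[C:8](OC(C)=O)=[CH2:5]`

Bonds to make: C9-C8, which joins the hydrogen-bearing end of the small molecule to the substituted alkene carbon, and C7-C5, which joins the two methylene carbons. C8-C5 drops to a single bond. No bond breaks as drawn. The full reaction, with labels, for later reference: `[CH:9]#[N+:3][CH2-:7].COC(=O)[C:8](OC(C)=O)=[CH2:5]>>COC(=O)[C@@:8]1(OC(C)=O)[CH:9]=[N:3][CH2:7][CH2:5]1`.

The small molecule is `[CH:9]#[N+:3][CH2-:7]`. It is a chain of three heavy atoms, C9, N3 and C7, and it has no substituents, only hydrogens on its two carbons. C9 holds one hydrogen and is triple-bonded to N3. N3 carries the formal plus charge. C7 is a methylene carbon with a single bond to N3, and it carries the formal minus charge. The molecule is neutral overall.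

The other molecule is `COC(=O)[C:8](OC(C)=O)=[CH2:5]`, an alkene with C8 and C5 as its two carbons. C5 is a bare methylene end with two hydrogens. C8 has no hydrogen and holds two groups. One is a methyl ester, attached through its carbonyl carbon and ending in a methoxy group. The other is an acetoxy group, attached through its single-bonded oxygen and ending in a methyl on its own carbonyl.

The product is `COC(=O)[C@@:8]1(OC(C)=O)[CH:9]=[N:3][CH2:7][CH2:5]1`. Its ring is five-membered, with four carbons and one nitrogen. Going round from C8, the ring runs through C9, N3, C7 and C5 and back to C8. C9 keeps its one hydrogen and is now double-bonded to N3. C7 and C5 are neighbouring ring methylenes, and no atom in the ring carries a formal charge. C8 is now a ring carbon between C9 and C5, and it still holds the methyl ester and the acetoxy group, both intact. With those four different neighbours, C8 is a stereocentre, drawn in one configuration.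

A card of this reaction's class is counted over 36 reactions that we have computed ourselves, each with a path that joins its two ends; each is, as drawn, a 1,3-dipolar cycloaddition of a nitrile ylide to an alkene; all of them are computed here along the path that bonds the substituted carbon of the alkene to the nitrile carbon of the dipole, and pair a nitrile ylide with a 1,1-disubstituted alkene or a monosubstituted alkene. Energies are electronic energies at ωB97M-V/def2-TZVP//B3LYP-D3(BJ)/def2-SVP in the gas phase; a barrier counts from the separated molecules. From 0.2 kcal/mol to 10.2 kcal/mol run the middle eight tenths of the card's barriers; the median of all is 4.7 kcal/mol. How far such an estimate carries, the members show: left out in turn and given the median of the others, they are missed by 3.7 kcal/mol on the mean; for 22% of them the estimate lies within two kcal/mol. Made without this reaction, the estimate is 4.9 kcal/mol. The calculation gives a barrier of 4.6 kcal/mol. This barrier lies inside the span in which eight of ten of the card's barriers lie. The estimate came out 0.3 kcal/mol too high, a miss smaller than the card's mean error of 3.7 kcal/mol. At the saddle point, C9-C8 measures 2.39 Å to 2.56 Å in eight of ten of the card's reactions, 2.48 Å by the card's estimate and 2.55 Å in the calculation; C7-C5 measures 2.36 Å to 2.51 Å in eight of ten of the card's reactions, 2.44 Å by the card's estimate and 2.39 Å in the calculation. The saddle point is early, judged by how far the bond changes have come.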